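How high is the barrier of the step `C[Si](C)(C)O[C@@:1]1(C)[CH:4]=[CH:8][C:9]1=O>>C[Si](C)(C)O/[C:1](C)=[CH:4]/[CH:8]=[C:9]=O`, when one saddle point gets quoted as several different numbers?

Start with the bonds. C9-C1 breaks. C4-C1 rises to a double bond, C8-C4 drops to a single bond, and C9-C8 rises to a double bond. The reactant holds a four-membered ring, and the product is an open chain. C1 carries the methyl group and the trimethylsilyloxy group on both sides of the arrow, and C9 keeps its oxygen. As drawn, from left to right, this step is an electrocyclic ring opening of a cyclobutenone to a vinylketene.

Three questions stand open. How high does the saddle point lie above the reactant? How far does that figure move with the kind of energy, the level of theory and the medium? And where does the step end?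

The level is ωB97M-V/def2-TZVP//B3LYP-D3(BJ)/def2-SVP in the gas phase and the energies are given in electronic energy, unless something else is named; a barrier is counted from the reactant at its lowest located minimum. The calculation finds a barrier above the reactant at its lowest located minimum, in electronic energy at ωB97M-V/def2-TZVP//B3LYP-D3(BJ)/def2-SVP in the gas phase that comes to 27.8 kcal/mol.

Now keep the structures and change the kind of energy, one term at a time. With zero-point energy included, the step has a barrier above the reactant at its lowest located minimum, in electronic energy with zero-point energy at ωB97M-V/def2-TZVP//B3LYP-D3(BJ)/def2-SVP in the gas phase that comes to 26.1 kcal/mol. Enthalpy gives a barrier above the reactant at its lowest located minimum, in enthalpy at ωB97M-V/def2-TZVP//B3LYP-D3(BJ)/def2-SVP in the gas phase that comes to 26.1 kcal/mol. Free energy is the next kind, and it brings a barrier above the reactant at its lowest located minimum, in free energy (harmonic, 1 atm) at ωB97M-V/def2-TZVP//B3LYP-D3(BJ)/def2-SVP in the gas phase that comes to 25.5 kcal/mol. The standard state of a free energy for a dissolved species is the fixed reference concentration to which every species in the balance is referred. On the concentration standard, the harmonic free energy stands at a barrier above the reactant at its lowest located minimum, in free energy (harmonic, 1 M) at ωB97M-V/def2-TZVP//B3LYP-D3(BJ)/def2-SVP in the gas phase that comes to 25.5 kcal/mol. The treatment of the low modes comes next, with a barrier above the reactant at its lowest located minimum, in free energy (low modes after Grimme, 1 atm) at ωB97M-V/def2-TZVP//B3LYP-D3(BJ)/def2-SVP in the gas phase that comes to 25.8 kcal/mol. On the concentration standard, that treatment leaves a barrier above the reactant at its lowest located minimum, in free energy (low modes after Grimme, 1 M) at ωB97M-V/def2-TZVP//B3LYP-D3(BJ)/def2-SVP in the gas phase that comes to 25.8 kcal/mol. The same passage can be followed at the level of the geometries. Going from electronic energy to free energy (low modes after Grimme, 1 M) at B3LYP-D3(BJ)/def2-SVP in the gas phase lowers the barrier, counted from the reactant at its lowest located minimum, by 2.0 kcal/mol.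

The next question is the level of theory, on unchanged geometries. One set of structures, the saddle point and the minima on both sides as optimised at B3LYP-D3(BJ)/def2-SVP, gives a barrier in electronic energy above the reactant at its lowest located minimum in the gas phase of 24.2 kcal/mol at B3LYP-D3(BJ)/def2-SVP, 24.2 kcal/mol at B3LYP-D3(BJ)/6-31G(d), 26.6 kcal/mol at M06-2X/def2-TZVP, 29.0 kcal/mol at ωB97X-D/def2-SVP and 27.8 kcal/mol at ωB97M-V/def2-TZVP. Against the level of the geometries themselves, going from B3LYP-D3(BJ)/def2-SVP to B3LYP-D3(BJ)/6-31G(d)//B3LYP-D3(BJ)/def2-SVP, in electronic energy in the gas phase, moves the barrier, counted from the reactant at its lowest located minimum, by 0.0 kcal/mol, which counts as about the same. Next in that comparison, going from B3LYP-D3(BJ)/def2-SVP to M06-2X/def2-TZVP//B3LYP-D3(BJ)/def2-SVP, in electronic energy in the gas phase, raises the barrier, counted from the reactant at its lowest located minimum, by 2.4 kcal/mol. Last in it, going from B3LYP-D3(BJ)/def2-SVP to ωB97X-D/def2-SVP//B3LYP-D3(BJ)/def2-SVP, in electronic energy in the gas phase, raises the barrier, counted from the reactant at its lowest located minimum, by 4.8 kcal/mol.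

Solvent comes last. Going from the gas phase to a conductor-like polarizable continuum model of acetonitrile at B3LYP-D3(BJ)/def2-SVP, in electronic energy, moves the barrier, counted from the reactant at its lowest located minimum, by 0.4 kcal/mol, which counts as about the same. With the other model of that solvent, going from the gas phase to the SMD (solvation model based on density) continuum model of acetonitrile at B3LYP-D3(BJ)/def2-SVP, in electronic energy, moves the barrier, counted from the reactant at its lowest located minimum, by 0.5 kcal/mol, which counts as about the same. Turning to the second solvent, going from the gas phase to a conductor-like polarizable continuum model of toluene at B3LYP-D3(BJ)/def2-SVP, in electronic energy, moves the barrier, counted from the reactant at its lowest located minimum, by 0.3 kcal/mol, which counts as about the same. With its other model, going from the gas phase to the SMD (solvation model based on density) continuum model of toluene at B3LYP-D3(BJ)/def2-SVP, in electronic energy, moves the barrier, counted from the reactant at its lowest located minimum, by 0.4 kcal/mol, which counts as about the same.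

That leaves the end of the path. The step has a reaction energy of -7.0 kcal/mol between the minima at the two ends of the path, in electronic energy at B3LYP-D3(BJ)/def2-SVP in the gas phase. It shows a reaction energy of -3.8 kcal/mol between the minima at the two ends of the path, in electronic energy at ωB97M-V/def2-TZVP//B3LYP-D3(BJ)/def2-SVP in the gas phase.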